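As drawn, `[n:7]1c2c(N)c(sc2cc(c1)Oc1cc(ccc1)OC)C(=O)OC.O=C(NC)[CH2:6][Cl:3]>>c12cc(c[n+:7]([CH2:6]C(NC)=O)c1c(N)c(C(OC)=O)s2)Oc1cc(OC)ccc1.[Cl-:3]` sets the ring nitrogen N7 of the substrate against C6 of the chloroacetamide. C6 is a methylene carbon that bears Cl3 and the carbonyl carbon of the amide group. N7 stands in a six-membered ring, and that ring also carries the aryloxy group. The fused thiophene ring carries the amino group and the ester group. N7-C6 forms and C6-Cl3 breaks. Two neutral reactants give a cationic ring and a chloride anion.

What happens here is a substitution of halide by the ring nitrogen of a pyridine-type ring.

From the structures, the forecaster reasoned that this separation of charge should cost energy. It expected the carbonyl next to C6 to make this chloride a better electrophile than a simple alkyl chloride. The forecaster reasoned that the amino group should raise the basicity of N7, while the aryloxy and ester groups should withdraw somewhat. The forecaster argued that the partners would have to give up some of their mutual binding to align nitrogen, carbon and chlorine, and that this would add to the barrier. For the saddle point, one would expect C6-Cl3 to be stretched well beyond its normal length and N7-C6 to be fairly advanced.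

The two bonds have these lengths on either side: the computation returns C6-Cl3 of length 1.79 Å at the start of the path, and N7-C6 measuring 1.49 Å at the product end. Between them, the computed saddle point shows N7-C6 of length 1.93 Å and C6-Cl3 at 2.36 Å at the saddle point. For the forming bond, the guess of 2.00 Å for N7-C6 lay 0.07 Å too long. The forecast of 2.35 Å for C6-Cl3 came out 0.01 Å too short.

Lengths alone leave the electronic picture open. GFN2-xTB supplied both the charges and the Wiberg bond orders. The saddle point carries N7-C6 with a bond order of 0.41 at the saddle point and C6-Cl3 with a bond order of 0.45.

Which partner gives electrons? The substrate has given up charge at the transition state, and the chloroacetamide has taken up charge at the transition state.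

How high is the step? The neural network potential OrbMol v2 supplied both energies and geometries. Counting starts at the partners' complex, with gas-phase electronic energy, unless said otherwise. The calculation arrives at a barrier of 39.8 kcal/mol. The blind guess of 23.0 kcal/mol for the barrier ended up 16.8 kcal/mol too low. The path was traced from a single starting conformer. The potential approximates ωB97M-V in def2-TZVPD.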